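In `C/[C:1](C#N)=[C:5](\[OH:6])[C:8](=O)O` the two alkene carbons carry four different groups. C1 bears a methyl group and a cyano group. C5 bears the hydroxyl oxygen O6 and the carbon C8 of a carboxylic acid group. In the product `[H]/[O+:6]=[C-:5]/[C:1](C)(C#N)[C:8](=O)O` the acid group stands on C1, which now has four carbon neighbours. C5 keeps only C1 and O6 and is drawn with a negative formal charge beside a positive one on O6, to which it is double-bonded as drawn. The hydroxyl hydrogen stays on O6. Read off the drawings, C8-C1 forms and C8-C5 breaks. The double bond C5-C1 drops to a single bond, and C5-O6 rises to a double bond. The acid carbon thus moves from one alkene carbon to its neighbour, and C8, C5 and C1 make up a ring of three atoms at the transition state.

From the structures alone a forecaster expected the step to cost a great deal of energy. The forecaster reasoned that a closed-shell conjugated enol acid would give up its conjugation for a carbene-like carbon supported only by the lone pair of the neighbouring oxygen. It thought that the cyano group would leave C1 reluctant to accept the incoming carbon, and that the methyl group would not make up for this. The forecaster judged the acid carbon to be a poor migrating group. On the position of the saddle point, the forecaster argued that so costly a step should have a transition state close to the product in character. The forecaster pictured the migrating carbon swinging across the double bond, so that the old bond would be stretched before the new one took hold. It expected a single transition state and no intermediate on the way.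

Following the path calls for conventions on energy and on bonding. For everything below, the level is B3LYP-D3(BJ)/def2-SVP in the gas phase and the energies are given in electronic energy, unless something else is named; a barrier is counted from the minimum at the reactant end of the path. On the bonding side, the bond orders are of Wiberg's kind, in the IAO basis.

The place to start is the triangle C8, C5, C1 at the reactant end of the bond-changing stretch, where the question is how the acid carbon stands to its two partners: at 1% of the stretch of the path in which the bonds change the electronic energy at B3LYP-D3(BJ)/def2-SVP in the gas phase is 47.7 kcal/mol above the minimum at the reactant end of the path, with C8-C1 at 2.19 Å (bond order 0.09), C8-C5 at 1.50 Å (0.96).

The next thing to look at is the same pair of distances at the top of the profile. There, at 62% of that stretch the energy is 77.1 kcal/mol, with C8-C1 at 1.77 Å (bond order 0.55), C8-C5 at 1.83 Å (0.47). This point is the saddle point itself, and the climb to it comes out as a 77.1 kcal/mol barrier in electronic energy above the minimum at the reactant end of the path at B3LYP-D3(BJ)/def2-SVP in the gas phase. A single-point energy on the same geometries gives a 73.8 kcal/mol barrier in electronic energy above the minimum at the reactant end of the path at ωB97M-V/def2-TZVP//B3LYP-D3(BJ)/def2-SVP in the gas phase. Concerning the height, the blind forecast of 58.0 kcal/mol for the barrier in electronic energy above the minimum at the reactant end of the path at B3LYP-D3(BJ)/def2-SVP in the gas phase lies 19.1 kcal/mol under the calculated value.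

Where on the way from enol to product does this summit stand? The blind forecast that the transition state would be late does not hold: judged by how far the bond changes have come, the transition state is central.

How do the two bonds to C8 share the stretch? In the calculation C8-C1 reaches half of its change at 53% of the stretch of the path in which the bonds change, and C8-C5 reaches half of its change at 59% of that stretch. As to the sequence, the blind forecast that C8-C5 would change before C8-C1 along the path has the numbers leaning against it: they put C8-C1 ahead, though not by enough on every measure for a firm call.

What remains is the number of stages in the profile. The forecast that the path would run in one stage holds: along the path the bonds change in one stage.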